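What does the step `CC1(C=O)CC[C:3](=[O+:8][O-:5])[CH2:2]C1>>C[C@]1(C=O)CC[C:3]([O:8][OH:5])=[CH:2]C1` cost, and where does it end?

The step drawn here, read from left to right, is a 1,4-shift of a hydrogen from the syn alkyl group of a carbonyl oxide to its end oxygen.

Start with what the drawing settles. The reactant has a six-membered carbon ring, and one ring carbon bears a methyl group and an aldehyde group. C3 is a ring carbon, double-bonded to O8, which carries the formal positive charge; O5, bonded to O8, carries the formal negative charge. H2 sits on C2, the ring neighbour of C3. The H2-C2 bond breaks and the H2-O5 bond forms. C2-C3 rises to a double bond, and C3-O8 drops to a single bond.

What has to be known about the saddle point? Begin with distances. The bond to be broken starts with H2-C2 measuring 1.11 Å at the reactant end of the path. The saddle point has lengths of 1.40 Å for H2-O5 and 1.33 Å for H2-C2 at the transition state. The new bond ends with H2-O5 measuring 0.97 Å at the product end of the path.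

Now a second measure, and a convention has to come with it: the bond orders are of Wiberg's kind, in the IAO basis and the charges are IAO charges, at B3LYP-D3(BJ)/def2-SVP. How far has each bond come? H2-O5 stands at 40% of its change in bond order at the transition state, and H2-C2 stands at 43% of its change in bond order. At the transition state, H2-C2 and H2-O5 are about equally far along. What of the two bonds around C3? The saddle point has a bond order of 1.30 for C2-C3 at the transition state and a bond order of 1.32 for C3-O8.

Does the migrating hydrogen change its charge on the way? The calculation has 0.16 e on H2 at the reactant end of the path and then 0.24 e on H2 at the transition state.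

Where on the path does this geometry stand? The saddle point is central, and the path runs in one stage.

Now the cost, and a convention has to come with it: energies are given in electronic energy with zero-point energy at ωB97M-V/def2-TZVP//B3LYP-D3(BJ)/def2-SVP in the gas phase and a barrier is counted from the minimum at the reactant end of the path, unless something else is named. How much does the height depend on the method? On the geometries optimised at B3LYP-D3(BJ)/def2-SVP, the saddle point's and those of the minima on both sides, the barrier in electronic energy with zero-point energy above the minimum at the reactant end of the path in the gas phase comes to 11.8 kcal/mol at B3LYP-D3(BJ)/def2-SVP, 14.4 kcal/mol at B3LYP-D3(BJ)/6-31G(d), 13.1 kcal/mol at M06-2X/6-311+G(d,p), 13.4 kcal/mol at M06-2X/6-31G(d) and 11.7 kcal/mol at ωB97M-V/def2-TZVP.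

And the end of the step? The calculation closes it with a reaction energy that comes to -21.8 kcal/mol in electronic energy with zero-point energy between the minima at the two ends of the path at ωB97M-V/def2-TZVP//B3LYP-D3(BJ)/def2-SVP in the gas phase.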